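In `Clc1cccc(-c2cc[n:1]cc2)c1.[CH2:8]1[O:5][O:2]1>>Clc1cccc(-c2cc[n+:1]([O-:5])cc2)c1.[CH2:8]=[O:2]`, the ring nitrogen N1 carries no substituent, and each of the two ring carbons bonded to it bears a hydrogen, while C8 bears two hydrogens and is bonded to O5 and O2. As drawn, from left to right, this step is an oxidation of a pyridine at nitrogen to its N-oxide by a dioxirane. The pyridine is a six-membered ring with one nitrogen. The ring carbon opposite N1 holds a phenyl ring, and this phenyl ring has a chlorine at a meta position relative to the bond that joins the two rings. The dioxirane is a three-membered ring of one carbon and two oxygens, with the two oxygens bonded directly to each other in a peroxide link. Both molecules on the left of the arrow are neutral, and no atom in them has a formal charge. The two oxygens of the dioxirane are alike as drawn, and the labels single out O5 as the one that ends up on nitrogen. The N1-O5 bond forms. The O5-O2 bond breaks, and the O5-C8 bond breaks, which opens the dioxirane ring. O2-C8 rises to a double bond, giving formaldehyde. What is new in the other product is the oxygen on the ring nitrogen: N1 now has a formal positive charge, and O5 has a formal negative charge. Gas phase, electronic energies, barriers from the separated molecules; the geometries come from B3LYP-D3(BJ)/def2-SVP. This step's barrier reads 10.1 kcal/mol at B3LYP-D3(BJ)/def2-SVP and 20.8 kcal/mol at ωB97M-V/def2-TZVP, a move by +10.7 kcal/mol. Of its class 33 steps are computed alike: for them that move has a median of +11.1 kcal/mol, and eight of ten lie between +10.6 kcal/mol and +11.9 kcal/mol: this step lies inside that span. Take what B3LYP-D3(BJ)/def2-SVP gives for the barrier of a next step computed alike, add the class's median, and the result estimates the ωB97M-V/def2-TZVP barrier within an allowance of 0.8 kcal/mol: no fewer than eight of ten counted steps lay within the allowance. This step's own barriers, 10.1 kcal/mol at B3LYP-D3(BJ)/def2-SVP and 20.8 kcal/mol at ωB97M-V/def2-TZVP, differ by 10.7 kcal/mol; the sum comes to 21.2 kcal/mol with the median, 0.4 kcal/mol away: within the allowance. This step does not belong to the 33 steps counted.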